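`[N-:6]=[N+:3]=[O:2].c1ccc(CC[C:7]#[CH:4])cc1`

Ring first: at the saddle point the reacting atoms O2, N3, N6, C7 and C4 form a ring of five atoms, and that ring is where to look for the bonds that change. The step as drawn, with labels on those atoms: `[N-:6]=[N+:3]=[O:2].c1ccc(CC[C:7]#[CH:4])cc1>>c1ccc(CC[c:7]2[n:6][n:3][o:2][cH:4]2)cc1`. On the left, O2, N3 and N6 make a chain of three atoms in nitrous oxide, with N3 in the middle and O2 and N6 at the two ends. Formal charges as drawn: plus on N3, minus on N6. In the alkyne, C4 carries a hydrogen, and C7 carries two methylene groups that end in a phenyl ring. On the right, O2-C4 is a new bond, N6-C7 is a new bond, and a five-membered ring closes. The step drawn here, read from left to right, is a 1,3-dipolar cycloaddition of nitrous oxide to an alkyne.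

The saddle point and the minima on both sides were optimised at B3LYP-D3(BJ)/def2-SVP, the geometry's own level. Every other level in these notes is a single point on those geometries. Open questions for later me: how high is the barrier at the geometry's own level, what does each other level do to that number, and how do the two sides of the step compare in energy? Convention for these notes: unless the sentence names something else, read every energy as electronic energy at B3LYP-D3(BJ)/def2-SVP in the gas phase and every barrier as measured from the separated molecules.

Shifts first, each counted from the geometry's own level. Start with the same functional and a new basis set. From B3LYP-D3(BJ)/def2-SVP to B3LYP-D3(BJ)/def2-TZVP//B3LYP-D3(BJ)/def2-SVP the barrier, counted from the separated molecules, rises by 3.3 kcal/mol; both barriers are in electronic energy in the gas phase. Now the basis set stays and the functional is a different one. From B3LYP-D3(BJ)/def2-SVP to ωB97X-D/def2-SVP//B3LYP-D3(BJ)/def2-SVP the barrier, counted from the separated molecules, rises by 4.6 kcal/mol; both barriers are in electronic energy in the gas phase. Next comes a level that differs in both functional and basis set. From B3LYP-D3(BJ)/def2-SVP to ωB97M-V/def2-TZVP//B3LYP-D3(BJ)/def2-SVP the barrier, counted from the separated molecules, rises by 5.2 kcal/mol; both barriers are in electronic energy in the gas phase. The final case also differs in both. From B3LYP-D3(BJ)/def2-SVP to M06-2X/6-31G(d)//B3LYP-D3(BJ)/def2-SVP the barrier, counted from the separated molecules, rises by 3.5 kcal/mol; both barriers are in electronic energy in the gas phase.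

Now the barriers themselves, beginning with the level the shifts were counted from. The calculation gives a 23.3 kcal/mol barrier in electronic energy above the separated molecules at B3LYP-D3(BJ)/def2-SVP in the gas phase. With the new basis set, the same geometries yield a 26.6 kcal/mol barrier in electronic energy above the separated molecules at B3LYP-D3(BJ)/def2-TZVP//B3LYP-D3(BJ)/def2-SVP in the gas phase. The different functional on the same basis set comes out with a 27.9 kcal/mol barrier in electronic energy above the separated molecules at ωB97X-D/def2-SVP//B3LYP-D3(BJ)/def2-SVP in the gas phase. The first of the two levels that differ in both stands at a 28.5 kcal/mol barrier in electronic energy above the separated molecules at ωB97M-V/def2-TZVP//B3LYP-D3(BJ)/def2-SVP in the gas phase. The second of them has a 26.8 kcal/mol barrier in electronic energy above the separated molecules at M06-2X/6-31G(d)//B3LYP-D3(BJ)/def2-SVP in the gas phase.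

Final open question: the energy between the two sides of the step, in the same order of levels. For the geometry's own level, the entry is a -46.0 kcal/mol reaction energy in electronic energy between the separate, relaxed molecules of the two sides at B3LYP-D3(BJ)/def2-SVP in the gas phase. Next in line is a -40.4 kcal/mol reaction energy in electronic energy between the separate, relaxed molecules of the two sides at B3LYP-D3(BJ)/def2-TZVP//B3LYP-D3(BJ)/def2-SVP in the gas phase. Then comes a -49.7 kcal/mol reaction energy in electronic energy between the separate, relaxed molecules of the two sides at ωB97X-D/def2-SVP//B3LYP-D3(BJ)/def2-SVP in the gas phase. After that stands a -46.5 kcal/mol reaction energy in electronic energy between the separate, relaxed molecules of the two sides at ωB97M-V/def2-TZVP//B3LYP-D3(BJ)/def2-SVP in the gas phase. The list closes with a -52.4 kcal/mol reaction energy in electronic energy between the separate, relaxed molecules of the two sides at M06-2X/6-31G(d)//B3LYP-D3(BJ)/def2-SVP in the gas phase.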